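Two bonds have to be made in `CS(=O)(=O)[N:1]=[N+:4]=[N-:7].CC(C)[C:6]#[CH:2]>>CC(C)[c:6]1[n:7][n:4][n:1](S(C)(=O)=O)[cH:2]1`: N1-C2 and N7-C6. No bond breaks as drawn.

Which atoms meet? The chain of three nitrogens runs N1, N4, N7, and N1 carries the methylsulfonyl group. In the alkyne, C2 is the terminal carbon with its hydrogen, and C6 carries the isopropyl group. N1 therefore joins the terminal carbon, while N7, the open end of the chain, joins the substituted carbon. The drawn product holds a five-membered ring of three nitrogens and two carbons.

As drawn, from left to right, this step is a 1,3-dipolar cycloaddition of an azide to an alkyne.

Where do the structures come from? The saddle point and the minima on both sides were optimised at B3LYP-D3(BJ)/def2-SVP, and every other level here is a single point on those geometries. That leaves open questions. How high is the barrier at each level? How far does each value stand from the value at the geometry's own level?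

The setting, unless another is named: electronic energy, B3LYP-D3(BJ)/def2-SVP, the gas phase, with a barrier measured from the separated molecules.

The climb to the saddle point comes out as a 13.5 kcal/mol barrier above the separated molecules, in electronic energy at B3LYP-D3(BJ)/def2-SVP in the gas phase. The first single point gives a 13.5 kcal/mol barrier above the separated molecules, in electronic energy at PBE0-D3(BJ)/def2-SVP//B3LYP-D3(BJ)/def2-SVP in the gas phase. A second single point on the same structures gives a 17.9 kcal/mol barrier above the separated molecules, in electronic energy at ωB97X-D/def2-SVP//B3LYP-D3(BJ)/def2-SVP in the gas phase. The third carries a basis set of its own and gives an 18.6 kcal/mol barrier above the separated molecules, in electronic energy at M06-2X/6-311+G(d,p)//B3LYP-D3(BJ)/def2-SVP in the gas phase.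

What separates the two ends of the step? For the geometry's own level, the calculation has a reaction energy that comes to -68.5 kcal/mol between the separate, relaxed molecules of the two sides, in electronic energy at B3LYP-D3(BJ)/def2-SVP in the gas phase. The first single point gives a reaction energy that comes to -77.7 kcal/mol between the separate, relaxed molecules of the two sides, in electronic energy at PBE0-D3(BJ)/def2-SVP//B3LYP-D3(BJ)/def2-SVP in the gas phase. The second comes out with a reaction energy that comes to -75.1 kcal/mol between the separate, relaxed molecules of the two sides, in electronic energy at ωB97X-D/def2-SVP//B3LYP-D3(BJ)/def2-SVP in the gas phase. The third arrives at a reaction energy that comes to -67.1 kcal/mol between the separate, relaxed molecules of the two sides, in electronic energy at M06-2X/6-311+G(d,p)//B3LYP-D3(BJ)/def2-SVP in the gas phase.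

That leaves the distance of each barrier from the reference, taken in the same order of levels. For the first single point, from B3LYP-D3(BJ)/def2-SVP to PBE0-D3(BJ)/def2-SVP//B3LYP-D3(BJ)/def2-SVP the barrier, counted from the separated molecules, moves by 0.0 kcal/mol: the two values count as about the same; both barriers are in electronic energy in the gas phase. For the second, with B3LYP-D3(BJ)/def2-SVP as the reference, ωB97X-D/def2-SVP//B3LYP-D3(BJ)/def2-SVP gives a barrier, counted from the separated molecules, that is 4.4 kcal/mol higher, in electronic energy in the gas phase. For the third, with B3LYP-D3(BJ)/def2-SVP as the reference, M06-2X/6-311+G(d,p)//B3LYP-D3(BJ)/def2-SVP gives a barrier, counted from the separated molecules, that is 5.1 kcal/mol higher, in electronic energy in the gas phase.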